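Look at the drawing the forecaster saw: `C1CCC(SCc2c(OC(F)(F)F)[cH:2][cH:3][c:9](N/C(c3sccc3)=N/[H])c2)C1.[CH3:7]>>N(/C(c1cccs1)=N/[H])[C:9]1[C@H:3]([CH3:7])[CH:2]C(=C(C=1)CSC1CCCC1)OC(F)(F)F`. The forecaster thought of a trade above all: the ring should give up its aromatic character to gain a new carbon-carbon sigma bond at C3.

What can you read off the drawing yourself? The methyl radical bonds to C3, a ring carbon that carries a hydrogen. One ring neighbour of C3 is C9, which bears the nitrogen, and the other is C2. The trifluoromethoxy group stands on the ring carbon next to C2. In the product, C3 carries both its hydrogen and the methyl group. The drawing shows an attack of a small carbon radical at a ring carbon of a six-membered aromatic ring.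

So what should this trade cost? The forecaster judged the addition clearly exothermic, so the transition state should come early. The forecaster reasoned that the lost aromatic character would be only partly repaid at such an early point. Two things should help, though. The forecaster pictured the unpaired electron spreading to C2, to C9 and to the ring carbon bearing the thioether methylene. That spread should help slightly. The large polarizable substrate should also add dispersion attraction at the transition state. The barrier should therefore sit somewhat under that of the parent ring.

And the forming bond? The forecaster expected C3-C7 to be long at so early a transition state, well beyond a normal single bond.

Turn now to the calculation, where the zero is the isolated molecules, in gas-phase electronic energy. The source of coordinates and energies is OrbMol v2 (a neural network potential).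

For the whole step you have a -19.3 kcal/mol reaction energy between the separate, relaxed molecules of the two sides. How high is the climb, then? The computation finds a barrier that comes to 7.2 kcal/mol. The blind forecast of 7.0 kcal/mol for the barrier lies 0.2 kcal/mol under the calculated value. One starting conformer stands behind the barrier.

What happens to the ring bonds at C3? You can read C3-C2 at 1.38 Å at the reactant end of the path, beside C9-C3 measuring 1.39 Å at the reactant end of the path. Next comes C3-C2 at 1.41 Å in the transition state, alongside C9-C3 at 1.42 Å in the transition state. Beyond these stand C3-C2 at 1.50 Å at the end of the path and C9-C3 at 1.51 Å at the product end of the path.

Now the new bond, the one you came for. The optimised structure shows a C3-C7 length of 1.54 Å at the path's end. Against that stands C3-C7 at 2.20 Å at the saddle point. The forecast of 2.30 Å for C3-C7 is 0.10 Å longer than the calculated value. The potential imitates ωB97M-V/def2-TZVPD. The energy of the separated reactants was raised by four tenths of a kcal/mol, to match DFT on similar steps.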